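Take the reaction as drawn, and keep your eye on which groups sit on the reacting atoms: `CO[C-:8]([CH:5]=[CH2:1])[N+:2](C)=[CH2:7]>>CO[C:8]1=[CH:5][CH2:1][CH2:7][N:2]1C`. The step drawn here, read from left to right, is a 1,5-electrocyclisation of a C-vinyl azomethine ylide.

What does the reactant carry? C8 bears a methoxy group and the formal negative charge, and beyond that oxygen it is bonded to two neighbours, N2 and C5. N2 bears a methyl group and the formal positive charge, and it is joined to C7 by a double bond. C7 is a bare methylene end, with two hydrogens and no substituent. C5 is the inner carbon of the vinyl group, with one hydrogen, and its double bond runs out to C1, a second methylene end. The open chain you are reading runs C7, N2, C8, C5, C1: five atoms, with a methylene at each end. Where are the substituents, then? Both sit inside that chain, the methoxy group on C8 and the methyl group on N2, and neither end carries anything but hydrogen.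

Which bonds change? Between the two ends, C7-C1 forms. No bond breaks; the other three changes are changes of order. N2-C7 drops to a single bond. C5-C1 drops to a single bond. C8-C5 rises to a double bond.

What is new in the product? A five-membered ring, with no formal charge left. C8 keeps its methoxy group and now bears the ring double bond to C5, N2 is a neutral ring nitrogen with its methyl group, and C1 and C7 are each methylene groups in the ring.

Counted from the reactant at its lowest located minimum: electronic energies, gas phase, geometries from B3LYP-D3(BJ)/def2-SVP throughout. This step's barrier reads 10.0 kcal/mol at B3LYP-D3(BJ)/def2-SVP and 11.2 kcal/mol at B3LYP-D3(BJ)/def2-TZVP, a move by +1.2 kcal/mol. In its class, 49 steps computed alike, the same change comes to +0.5 kcal/mol in the median and to between +0.3 kcal/mol and +1.0 kcal/mol in eight of ten: this step lies over the upper end of that span. Between B3LYP-D3(BJ)/def2-SVP and B3LYP-D3(BJ)/def2-TZVP the class's median move is small, +0.5 kcal/mol: on a next step of this class computed alike it is the allowance that counts: 0.5 kcal/mol around the barrier at B3LYP-D3(BJ)/def2-SVP with the median added, as in eight of ten or more of these steps. For this step the sum is 10.5 kcal/mol and the barrier at B3LYP-D3(BJ)/def2-TZVP 11.2 kcal/mol: 0.7 kcal/mol apart, outside the allowance; taken as it is, the barrier at B3LYP-D3(BJ)/def2-SVP misses that at B3LYP-D3(BJ)/def2-TZVP by 1.2 kcal/mol; this step is itself among the 49 steps counted.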